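Step for my notes, drawn with labels: `O=[N+]([O-])c1cccc(C[C:7]#[CH:1])c1.C1CO[BH:4]O1>>O=[N+]([O-])c1cccc(C/[CH:7]=[CH:1]/[B:4]2OCCO2)c1`. Start at the reacting atoms. C1 is the end carbon of the alkyne and carries one hydrogen. C7 is its partner in the triple bond, and its other neighbour is a methylene carbon tied to a benzene ring. That ring has a nitro group meta to the methylene carbon. The second molecule has B4 in a five-membered ring: boron, two oxygens and two methylene carbons. H4 is the third substituent on B4. The step drawn here, read from left to right, is a hydroboration of an alkyne by a free monomeric borane, boron and hydrogen adding to one side over four centres.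

Two molecules stand on the left, the alkyne `[CH:1]#[C:7]Cc1cccc([N+](=O)[O-])c1` and the borane `[BH:4]1OCCO1`, and one stands on the right, `O=[N+]([O-])c1cccc(C/[CH:7]=[CH:1]/[B:4]2OCCO2)c1`. Two bonds are new on the product side, C1-B4 and C7-H4. One bond is gone, B4-H4, and H4 passes from B4 to C7. C1-C7 is drawn triple on the left and double on the right. In the product, C1 holds B4, its own hydrogen and C7, while C7 holds the former H4, the methylene carbon and C1. B4 now has three neighbours, the two ring oxygens and C1. The double bond is drawn with B4 and the methylene carbon on opposite sides. Boron ends up on the end carbon of the chain, and H4 on the carbon next to the methylene.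

Reaction energies are differences between the separate, relaxed molecules of the two sides; the geometries come from B3LYP-D3(BJ)/def2-SVP and stay the same at both levels; the comparison is of electronic energies in the gas phase. For this step the calculation gives a reaction energy of -53.6 kcal/mol at B3LYP-D3(BJ)/def2-SVP and of -49.1 kcal/mol at B3LYP-D3(BJ)/def2-TZVP; the shift is +4.5 kcal/mol. For this class (155 counted steps), the shift has its median at +4.6 kcal/mol; +4.1 kcal/mol to +5.4 kcal/mol holds eight of ten; this step is among those counted and lies inside that span. Given a further step of the class, add 4.6 kcal/mol to its reaction energy at B3LYP-D3(BJ)/def2-SVP to estimate the one at B3LYP-D3(BJ)/def2-TZVP, with a margin of 0.8 kcal/mol, as far as that span reaches from the median; the margin is on the shift between the two levels alone, not on how accurate either level is. Worked on this step, -53.6 kcal/mol plus 4.6 kcal/mol makes -49.0 kcal/mol; the calculation at B3LYP-D3(BJ)/def2-TZVP has -49.1 kcal/mol; the two values lie 0.1 kcal/mol apart, inside the margin; taken over unchanged, the value at B3LYP-D3(BJ)/def2-SVP would lie 4.5 kcal/mol from the one at B3LYP-D3(BJ)/def2-TZVP.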